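In the reaction `C[C:5](C(F)F)=[CH2:6].Fc1cc(F)cc([C:3](=[O:10])[O:1][OH:7])c1>>C[C@:5]1(C(F)F)[CH2:6][O:7]1.Fc1cc(F)cc([C:3]([OH:10])=[O:1])c1`, C5 carries a methyl group and a difluoromethyl group, and C6 is a methylene end joined to C5 by the double bond. On the peracid, O7 bears H7 and is linked through O1 to the carbon C3, which also holds the carbonyl oxygen O10. C3 sits on a benzene ring with two fluorine atoms. The step drawn here, read from left to right, is an epoxidation of an alkene by a peracid (the Prilezhaev reaction). Three bonds form, C6-O7, C5-O7 and H7-O10, and two break, O7-H7 and O7-O1. The products are the epoxide `C[C@]1(C(F)F)CO1` and the acid `O=C(O)c1cc(F)cc(F)c1`.

From these structures the forecaster reasoned that all five bond changes would pass through a single transition state, so that the path would run in one stage. It reasoned that the difluoromethyl group should draw electron density from the double bond and raise the barrier. It reasoned that the two ring fluorines should make the peracid more electrophilic and lower the barrier. The forecaster concluded that the two effects would work against each other. The forecaster expected C6-O7 to form before C5-O7. It reasoned that O7 should approach the less substituted C6 more closely and that positive charge should be better tolerated at C5. The forecaster expected an early transition state because the peroxide bond would be weak and the step exothermic.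

What follows is electronic energy at B3LYP-D3(BJ)/def2-SVP in the gas phase wherever nothing else is named, with each barrier counted from the complex of the two partners. By bond order is meant the Wiberg bond order in the IAO basis. The bonds to watch are C6-O7, C5-O7 and O7-O1, with H7 passing from O7 to O10. At 2% of the stretch of the path in which the bonds change the electronic energy at B3LYP-D3(BJ)/def2-SVP in the gas phase is 10.9 kcal/mol above the complex of the two partners, with C6-O7 at 2.43 Å (bond order 0.06), C5-O7 at 2.42 Å (0.05), H7-O10 at 1.71 Å (0.11), O7-H7 at 0.99 Å (0.74), O7-O1 at 1.48 Å (0.91).

Where does the transition state lie? The transition state lies at 41% of the stretch of the path in which the bonds change. How high is it? The calculation finds a 28.6 kcal/mol barrier in electronic energy above the complex of the two partners at ωB97M-V/def2-TZVP//B3LYP-D3(BJ)/def2-SVP in the gas phase. Along the path itself stands a 20.5 kcal/mol barrier in electronic energy above the complex of the two partners at B3LYP-D3(BJ)/def2-SVP in the gas phase. The blind forecast of 15.0 kcal/mol for the barrier in electronic energy above the complex of the two partners at B3LYP-D3(BJ)/def2-SVP in the gas phase lies 5.5 kcal/mol under the calculated value. How far have the bonds come there? The blind forecast that the transition state would be early holds: judged by how far the bond changes have come at the transition state, 28% on average (under 40% early, over 60% late), the transition state is early; the per cent of the stretch says where it lies on the way, which is another measure. Of the two bonds at O7 that break, at the transition state, O7-O1 is further along than O7-H7.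

Do the bonds change together or one after the other? Along the path O7-O1 changes before O7-H7. For H7, along the path H7-O10 and O7-H7 change together. At the alkene carbons, C6-O7 and C5-O7 are about equally far along at the transition state. The blind forecast that C6-O7 would change before C5-O7 along the path has the numbers leaning in its favour: just past the transition state they put C6-O7 ahead, though not by enough on every measure for a firm call. As for the overall course, the forecast that the path would run in one stage holds: the path runs in one stage.

O7-O1 and H7-O10 are the bonds to read at the next point: at 48% of the stretch of the path in which the bonds change the electronic energy at B3LYP-D3(BJ)/def2-SVP in the gas phase is 19.9 kcal/mol above the complex of the two partners, with C6-O7 at 1.98 Å (bond order 0.42), C5-O7 at 2.01 Å (0.35), H7-O10 at 1.56 Å (0.19), O7-H7 at 1.03 Å (0.67), O7-O1 at 1.90 Å (0.43). At 48% of that stretch the path is not yet at its end: the energy there lies 74.1 kcal/mol above the minimum at the product end of the path. The step comes out with a reaction energy of -54.2 kcal/mol in electronic energy between the minima at the two ends of the path at B3LYP-D3(BJ)/def2-SVP in the gas phase.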